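What could the forecaster see, and what was hidden from it? It saw the reactant `N[C:1](OC[NH:7][C:6](=O)O)=[CH2:3]` and the product `N[C:1]1([C:6](=O)O)OC[NH:7][CH2:3]1`, the list of bonds that change, and the method to be used. It saw no energy and no geometry of the saddle point.

What do the drawn structures alone say? In the reactant the carboxyl carbon C6 is bonded to N7, and C1 carries an amino group, an ether oxygen and a double bond to the methylene carbon C3. In the product C6 is bonded to C1, and N7 is bonded to C3 inside a ring of five atoms. Between the two pictures C6-C1 forms, N7-C3 forms, and N7-C6 breaks. The double bond C1-C3 drops to a single bond. The four reacting atoms C6, C1, C3 and N7 make a ring of four at the transition state.

How did the forecaster get from there to a barrier? The forecaster reasoned that the lone pair on N7 is partly shared with the carbonyl group at C6, so that parting these two atoms should cost real energy. It reasoned that no good leaving group would help and, mistakenly, that there was no strongly polarised partner, when in fact the amino group and the ether oxygen on C1 strongly polarise the double bond. The forecaster pictured one bond breaking and two forming in a tight four-membered arrangement, and it expected a height above that of a simple intramolecular addition. On position, the forecaster thought that a new carbon-carbon bond and a ring would roughly pay for the lost carbon-nitrogen bond and the pi bond, so that the transition state should be central. Both new bonds were expected to be long there, with the nitrogen-carbon contact expected to be the slightly shorter of the two.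

What has to be known first is the geometry. The calculation gives lengths of 1.78 Å for C6-C1 and 2.10 Å for N7-C3 and 1.55 Å for N7-C6 at the transition state. The guess that N7-C3 would be the shorter new bond does not hold. How much bonding goes with these distances? A convention is needed for that: charges are IAO charges and bond orders are Wiberg bond orders in the IAO basis, at B3LYP-D3(BJ)/def2-SVP on the data set's geometries. By this count the saddle point shows a bond order of 0.57 for C6-C1 at the transition state, a bond order of 0.44 for N7-C3 and a bond order of 0.80 for N7-C6. The former double bond is described by a bond order of 1.18 for C1-C3. How far has each bond come? On the two new bonds: C6-C1 has made 64% of its change in bond order, and N7-C3 has made 44% of its change in bond order. On the bond that is given up: N7-C6 has made 29% of its change in bond order. Over all of them, on average the three forming and breaking bonds stand at 46% of their change in bond order.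

How high is the saddle point? Before any energy, the convention: what follows is electronic energy at B3LYP-D3/TZVP in the gas phase wherever nothing else is named, with each barrier counted from the reactant as the data set optimised it on its own. The energies are the RGD1 data set's own, at B3LYP-D3/TZVP; the set assigned the saddle point to this reaction with a trained classifier and reports no path followed from it at a DFT level; bond orders and charges are ours, at B3LYP-D3(BJ)/def2-SVP on the data set's geometries. The calculation gives an 86.2 kcal/mol barrier in electronic energy at B3LYP-D3/TZVP in the gas phase (above the reactant as the data set optimised it on its own). What separates the two sides? The calculation gives a reaction energy of 12.0 kcal/mol in electronic energy at B3LYP-D3/TZVP in the gas phase (between the molecules of the two sides, each as the data set optimised it on its own). At this level the calculation makes the reaction more uphill than the rough balance that was forecast. For the way back it gives a reverse barrier in electronic energy at B3LYP-D3/TZVP in the gas phase (above the product as the data set optimised it on its own) that comes to 74.2 kcal/mol.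

Now the verdicts, item by item. On the barrier: the blind forecast of 55.0 kcal/mol for the barrier in electronic energy at B3LYP-D3/TZVP in the gas phase (above the reactant as the data set optimised it on its own) lies 31.2 kcal/mol under the calculated value. On the position of the saddle point: the blind forecast that the transition state would be central holds: the saddle point is central. On the carbon-carbon distance: the blind forecast of 2.20 Å for C6-C1 at the transition state is 0.42 Å longer than the calculated value. On the nitrogen-carbon distance: the forecast of 2.10 Å for N7-C3 is exactly the calculated value and counts as a hit.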